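`C[CH:9](C)[C:1](N)(O)[CH:7]=O`

Start with the ring of reacting atoms at the saddle point, four of them, H9, C9, C1 and C7, in the reaction `C[CH:9](C)[C:1](N)(O)[CH:7]=O>>C[C:9](C)=[C:1](N)O.O=[CH2:7]`. A carbon-hydrogen bond forms, a carbon-carbon bond breaks, a carbon-hydrogen bond breaks and a carbon-carbon single bond becomes a double bond: this step and the other members of its class, steps that start from one molecule, taken from two public data sets and computed anew, share this pattern of bonds. The class takes in which changing bonds share an atom and leaves out all else in a structure; in size the members go up to 10 non-hydrogen atoms. The reactant `C[CH:9](C)[C:1](N)(O)[CH:7]=O` is built round C1, a carbon with four different neighbours: an amino group, a hydroxyl group, C7 and C9. C7 is the aldehyde carbon: a double bond to oxygen, one hydrogen of its own, and the single bond to C1. C9 is the branching carbon of an isopropyl group: two methyl groups, H9, and the single bond to C1. H9 is the only hydrogen on C9, and C1 itself carries none. Now the changes. C9-H9 breaks and C7-H9 forms, with H9 the atom these two bonds share. C1-C7 breaks in the same step, and C1-C9 rises to a double bond. The step starts from one molecule and ends in two. The products are formaldehyde `[CH2:7]=O`, where C7 now bears two hydrogens, the former H9 among them, and its oxygen, and `C[C:9](C)=[C:1](N)O`, an alkene with the new double bond between C1 and C9, C1 bearing the amino and hydroxyl groups and C9 the two methyl groups. Measured from the minimum at the reactant end of the path, the two barriers share one level, B3LYP-D3(BJ)/def2-SVP in the gas phase, which also gave geometries and harmonic frequencies; in this class one molecule passes through the saddle point. The energy that vibrations keep at absolute zero, the zero-point energy, differs between starting point and saddle point: that difference is added to the electronic barrier. The electronic barrier of this step, 59.4 kcal/mol, becomes 56.4 kcal/mol with zero-point energy: the correction amounts to -3.0 kcal/mol. In the 270 steps counted for this class the median correction is -3.7 kcal/mol, four in five from -5.7 kcal/mol to -2.9 kcal/mol; this step's correction lies inside that range. An estimate for a further step of the class: its electronic barrier with 3.7 kcal/mol taken off, give or take 2.0 kcal/mol; at least four counted steps in five bear that out. The rule's answer for this step is 55.7 kcal/mol, the calculated barrier 56.4 kcal/mol; they part by 0.7 kcal/mol: inside the margin.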